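The fork: two starting structures, four paths. The diene is `Br[C:9]([CH:3]=[CH2:2])=[CH2:5]`, and its partner is the aldehyde `O=C[C:7](Br)=[CH2:4]`. On the diene, C9 carries the bromine, and the two open ends are the methylene carbons C2 and C5, with C2 joined to C3 and C5 joined to C9. On the aldehyde, C7 carries both the bromine and the formyl group, and C4 is the methylene end. Both ends of the diene have to find a partner carbon, and there are two ways to pair them up.

In the meta pairing, C2-C4 forms and C5-C7 forms. The reaction is `Br[C:9]([CH:3]=[CH2:2])=[CH2:5].O=C[C:7](Br)=[CH2:4]>>O=C[C@@:7]1(Br)[CH2:5][C:9](Br)=[CH:3][CH2:2][CH2:4]1`, and in the product `O=C[C@:7]1(Br)[CH2:4][CH2:2][CH:3]=[C:9](Br)[CH2:5]1` the bromine-bearing ring carbons C7 and C9 are joined through C5. In the para pairing, C2-C7 forms and C5-C4 forms. That reaction is `Br[C:9]([CH:3]=[CH2:2])=[CH2:5].O=C[C:7](Br)=[CH2:4]>>O=C[C@:7]1(Br)[CH2:2][CH:3]=[C:9](Br)[CH2:5][CH2:4]1`, and in the product `O=C[C@:7]1(Br)[CH2:2][CH:3]=[C:9](Br)[CH2:5][CH2:4]1` two ring atoms lie between C7 and C9 on either side. Either way a ring of six atoms closes, and the rest of the bookkeeping is shared: C3-C9 rises to a double bond, C2-C3 drops to a single bond, C9-C5 drops to a single bond and C4-C7 drops to a single bond. Each pairing then goes by two names, endo and exo, with the same bonds changing under both: endo meta, exo meta, exo para, endo para.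

Open questions for later me. At each transition state, how long are the two new bonds? Which of the two has come further? How high is each barrier from the shared zero? Do the two names of a pairing differ by a gap worth naming? What do the four reaction energies look like?

A convention for these notes: by bond order is meant the Wiberg bond order in the IAO basis, by charge the IAO charge, at B3LYP-D3(BJ)/def2-SVP.

Start with the meta pairing. Under the endo name the optimised structure shows 2.03 Å for C2-C4 and 2.62 Å for C5-C7 at the transition state of the endo meta path. Under the exo name the calculation has 2.02 Å for C2-C4 and 2.63 Å for C5-C7 at the transition state of the exo meta path. Before any barrier goes in, one more convention: unless something else is named, an energy here is an electronic energy at ωB97M-V/def2-TZVP on geometries from B3LYP-D3(BJ)/def2-SVP in the gas phase, and a barrier is counted from the separated molecules. With that settled, the meta pairing brings a barrier on the endo meta path of 16.5 kcal/mol in electronic energy above the separated molecules at ωB97M-V/def2-TZVP//B3LYP-D3(BJ)/def2-SVP in the gas phase. Beside it stands a barrier on the exo meta path of 17.5 kcal/mol in electronic energy above the separated molecules at ωB97M-V/def2-TZVP//B3LYP-D3(BJ)/def2-SVP in the gas phase.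

Now the para pairing, with C2-C7 and C5-C4 as the new bonds. Under the exo name the optimised geometry has 2.77 Å for C2-C7 and 2.00 Å for C5-C4 at the transition state of the exo para path. Under the endo name the structure shows 2.76 Å for C2-C7 and 2.01 Å for C5-C4 at the transition state of the endo para path. In energy this pairing brings a barrier on the exo para path of 16.4 kcal/mol in electronic energy above the separated molecules at ωB97M-V/def2-TZVP//B3LYP-D3(BJ)/def2-SVP in the gas phase. The other name comes with a barrier on the endo para path of 15.5 kcal/mol in electronic energy above the separated molecules at ωB97M-V/def2-TZVP//B3LYP-D3(BJ)/def2-SVP in the gas phase.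

And the two para names? The endo para path and the exo para path lie too close to name a winner. In numbers, the barrier in electronic energy above the separated molecules at ωB97M-V/def2-TZVP//B3LYP-D3(BJ)/def2-SVP in the gas phase of the exo para path and that of the endo para path lie 0.9 kcal/mol apart, which counts as about the same. Across the pairings, on the endo side, the barrier in electronic energy above the separated molecules at ωB97M-V/def2-TZVP//B3LYP-D3(BJ)/def2-SVP in the gas phase of the endo meta path lies 1.1 kcal/mol above that of the endo para path. On the exo side, the barrier in electronic energy above the separated molecules at ωB97M-V/def2-TZVP//B3LYP-D3(BJ)/def2-SVP in the gas phase on the exo para path, 16.4 kcal/mol, is lower than that on the exo meta path, 17.5 kcal/mol. Crossing names as well, the barrier in electronic energy above the separated molecules at ωB97M-V/def2-TZVP//B3LYP-D3(BJ)/def2-SVP in the gas phase on the exo para path, 16.4 kcal/mol, and that on the endo meta path, 16.5 kcal/mol, are about the same. The series as a whole covers a range of 2.0 kcal/mol between the lowest and the highest value of the barrier in electronic energy above the separated molecules at ωB97M-V/def2-TZVP//B3LYP-D3(BJ)/def2-SVP in the gas phase in the series.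

Back to the structures, one question at a time. Which new bond has come further in the meta pairing? C2-C4 is further along than C5-C7 at the transition state of the endo meta path, and C2-C4 is further along than C5-C7 at the transition state of the exo meta path. And in the para pairing? C5-C4 is further along than C2-C7 at the transition state of the exo para path, and at the transition state of the endo para path, C5-C4 is further along than C2-C7. Where do the four saddle points stand along the way? The transition state is early in all four paths.

Last, the two products, each with its own placement of the bromines on the ring. In rising order of the reaction energy in electronic energy between the separate, relaxed molecules of the two sides at ωB97M-V/def2-TZVP//B3LYP-D3(BJ)/def2-SVP in the gas phase: the endo para path, -50.2 kcal/mol, and the exo para path, -50.2 kcal/mol, and the endo meta path, -49.9 kcal/mol, and the exo meta path, -49.9 kcal/mol, about the same.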